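`N#C[C:1]#[N+:6][O-:2].CC[CH:4]=[S:5]`

Both reactions share the thioaldehyde `CC[CH:4]=[S:5]`, with an ethyl group on C4, and both join its C4 and S5 to the two ends of a nitrile oxide, where N6 sits between C1 and O2. The cyano case, as drawn, is `N#C[C:1]#[N+:6][O-:2].CC[CH:4]=[S:5]>>CC[C@H:4]1[O:2][N:6]=[C:1](C#N)[S:5]1`. C1-S5 and O2-C4 are the two new bonds, so a five-membered ring closes through C1, N6, O2, C4 and S5, and S5-C4 drops to a single bond while C1-N6 drops from a triple to a double bond.

One thing differs: the group on C1. The nitrile oxide `N#C[C:1]#[N+:6][O-:2]` carries a cyano group there, and `[O-:2][N+:6]#[C:1]C1CC1` carries a cyclopropyl group. C1 gains a bond in this step: the change sits directly on a reacting atom, while O2, the other reacting end of the same molecule, lies two bonds away from C1.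

What does this exchange do to the barrier? How long is each new bond at the transition state, and how does the charge on the reacting atoms compare between the two members?

For the energies, unless the sentence names something else, read every energy as electronic energy at ωB97M-V/def2-TZVP on geometries from B3LYP-D3(BJ)/def2-SVP in the gas phase and every barrier as measured from the separated molecules. In the calculation, from the cyclopropyl member to the cyano member the barrier in electronic energy above the separated molecules at ωB97M-V/def2-TZVP//B3LYP-D3(BJ)/def2-SVP in the gas phase goes up by 4.6 kcal/mol, from 1.1 kcal/mol to 5.7 kcal/mol.

The transition states come next. For these, bond orders are Wiberg bond orders in the IAO basis and charges are IAO charges, at B3LYP-D3(BJ)/def2-SVP. In the optimised structures, the transition state is early in both members. The inquiry starts at the bond on the substituted carbon: C1-S5 at the transition state of the cyano member, 2.45 Å, is shorter than that bond at the transition state of the cyclopropyl member, 2.50 Å. Then comes the bond at the other end of the ring: O2-C4 at the transition state of the cyano member, 2.42 Å, is longer than that bond at the transition state of the cyclopropyl member, 2.25 Å. As for progress along the two bonds, at the transition state of the cyclopropyl member, O2-C4 and C1-S5 are about equally far along.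

Both members end in the five-membered ring, and for that end of the step the reaction energy in electronic energy between the separate, relaxed molecules of the two sides at ωB97M-V/def2-TZVP//B3LYP-D3(BJ)/def2-SVP in the gas phase for the cyclopropyl member, -50.5 kcal/mol, and that for the cyano member, -49.9 kcal/mol, are about the same.

Back at the transition states, the charges remain, atom by atom. On the carbon that bears the group, the charge on C1 at the transition state of the cyclopropyl member, 0.06 e, is more positive than that at the transition state of the cyano member, -0.01 e. On its sulfur partner, the charge on S5 at the transition state of the cyclopropyl member, -0.12 e, is more negative than that at the transition state of the cyano member, -0.01 e. At the thioaldehyde carbon, the charge on C4 at the transition state of the cyclopropyl member, -0.15 e, and that at the transition state of the cyano member, -0.16 e, are about the same. At the oxygen end, the charge on O2 at the transition state of the cyclopropyl member, -0.33 e, is more negative than that at the transition state of the cyano member, -0.27 e.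

Does the charge on O2 go along with the barrier in this pair?

In this pair the lower barrier in electronic energy above the separated molecules at ωB97M-V/def2-TZVP//B3LYP-D3(BJ)/def2-SVP in the gas phase goes with the more negative charge on O2 at the transition state.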